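The bonds to be made and broken are read off the reaction as drawn, `C[C-:9](C)[NH+:3]=[CH2:7].C[CH2:6]O>>C[C:9](C)([NH:3][CH3:7])[CH:6](C)O`. C9-C6 and C7-H6 form, C6-H6 breaks, and the double bond C7-N3 drops to a single bond.

In `[CH2:7]=[NH+:3][C-:9](C)C`, C9 bears the negative formal charge and two methyl groups, N3 bears the positive formal charge, and C7 is a methylene end. In `C[CH2:6]O`, C6 bears a methyl group, the hydroxyl group and H6. The product `[CH3:7][NH:3][C:9](C)(C)[CH:6](C)O` carries no formal charge: C9 is bonded to C6, and C7 with H6 has become a methyl group on N3.

The reacting atoms C9, N3, C7, H6 and C6 form a ring of five atoms at the saddle point. That saddle point and the minima on both sides were optimised at B3LYP-D3(BJ)/def2-SVP in the gas phase. Every other level is a single point on those structures. How high is the barrier at the level of the optimisation?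

Barriers are counted from the separated molecules; unless something else is named they are given in electronic energy, in the gas phase, at B3LYP-D3(BJ)/def2-SVP. For this step the calculation gives a 28.5 kcal/mol barrier in electronic energy above the separated molecules at B3LYP-D3(BJ)/def2-SVP in the gas phase.

A second level comes next. How high is the barrier there? This single point returns a 34.7 kcal/mol barrier in electronic energy above the separated molecules at B3LYP/def2-SVP//B3LYP-D3(BJ)/def2-SVP in the gas phase. What does the dispersion term do to the barrier? At B3LYP-D3(BJ)/def2-SVP, in electronic energy, the D3(BJ) dispersion term lowers the barrier, counted from the separated molecules, by 6.2 kcal/mol.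

A third level comes in as one more single point. What barrier do those structures carry there? Here the calculation finds a 34.4 kcal/mol barrier in electronic energy above the separated molecules at ωB97M-V/def2-TZVP//B3LYP-D3(BJ)/def2-SVP in the gas phase. How far does that lie from the level of the optimisation? Set against B3LYP-D3(BJ)/def2-SVP, ωB97M-V/def2-TZVP//B3LYP-D3(BJ)/def2-SVP raises the barrier, counted from the separated molecules, by 5.9 kcal/mol, both in electronic energy in the gas phase.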